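How does this four-membered ring come open, which bonds change, and how high is the barrier?

Start from the groups on the drawing: `O=C[C@@H:9]1[CH2:4][C:7](c2ccccc2)=[N:2]1>>O=C/[CH:9]=[N:2]\[C:7](c1ccccc1)=[CH2:4]`. The step drawn here, read from left to right, is a four-electron ring opening of a 1-azetine.

In the reactant, C9 carries an aldehyde group and one hydrogen, and it is the one stereocentre drawn. C7 carries a phenyl group and no hydrogen. C4 lies between these two carbons as a bare methylene group with two hydrogens. N2 carries neither a hydrogen nor a substituent. The four ring atoms run N2, C7, C4, C9 and back to N2. The ring holds one double bond, C7-N2, and three single bonds: C4-C7, C4-C9 and N2-C9. The aldehyde group therefore stands on one end of the bond that breaks, and the phenyl group stands on the neighbour of the other end.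

One bond breaks in this step and none forms. C4-C9 breaks. It joins the methylene carbon to the carbon that bears the aldehyde group, and with it the four-membered ring is gone. The other three ring bonds stay in place and change their order. C4-C7 rises to a double bond. N2-C9 rises to a double bond. C7-N2 drops to a single bond. No hydrogen moves, and the aldehyde group and the phenyl group stay on the carbons that held them. The carbon-oxygen double bond of the aldehyde group and the phenyl ring are drawn alike on both sides.

What is new in the product is an open chain with a methylene end: C4 now stands at the end of that chain, and C9 bears the aldehyde group, its hydrogen and a double bond to N2, so the stereocentre is gone. In the transition state of this step, the aldehyde carbonyl group is s-cis to the forming N2-C9 double bond.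

B3LYP-D3(BJ)/def2-SVP for energies, geometries and harmonic frequencies alike, an ideal gas at 298.15 K and 1 atm; in this class one molecule passes through the saddle point, and barriers count from the reactant at its lowest located minimum. From electronic to Gibbs free energy a barrier adds three changes: zero-point energy, thermal enthalpy, and entropy times minus the temperature. A correction of -1.2 kcal/mol leads from 31.4 kcal/mol in electronic energy to 30.2 kcal/mol in free energy. 329 reactions counted for the class: a median correction of -1.6 kcal/mol, four in five between -2.4 kcal/mol and -1.1 kcal/mol; here it lies inside that range. A margin of 0.8 kcal/mol around the electronic barrier less 1.6 kcal/mol took in at least four in five of these reactions: keep it for a further reaction. What the median correction gives here, 29.8 kcal/mol, misses the computed 30.2 kcal/mol by 0.4 kcal/mol: inside the margin.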